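`COC(OC)[C:2](=[O:7])[CH2:1][SiH:4](C)C`

Notes on this step. Groups at the reacting atoms, as drawn: C2 is a ketone carbon, double-bonded to O7, and its two other neighbours are C1 and a carbon bearing two methoxy groups and one hydrogen. C1 is a methylene, with two hydrogens, and its remaining bond runs to Si4. Si4 bears two methyl groups and one hydrogen. The whole step: `COC(OC)[C:2](=[O:7])[CH2:1][SiH:4](C)C>>COC(OC)[C:2]([O:7][SiH:4](C)C)=[CH2:1]`. The step drawn here, read from left to right, is a 1,3-shift of a silyl group from carbon to oxygen.

Now the account, starting from the reactant, `COC(OC)[C:2](=[O:7])[CH2:1][SiH:4](C)C`. Read it as a chain: Si4, C1, C2, O7, in that order, with O7 at the open end, bonded to C2 alone. The molecule has no ring and no formal charge, and Si4 and O7 share no bond on the left. Both sides of the arrow hold the same atoms, and no second molecule appears in the drawing.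

Four bonds change. Si4-O7 forms. Si4-C1 breaks. C1-C2 rises to a double bond. C2-O7 drops to a single bond.

The carbon with the two methoxy groups stays attached to C2 on both sides, and neither methoxy group takes part in any of these changes. The two methyl groups and the hydrogen on Si4 also stand unchanged on both sides. C2 has three neighbours on both sides.

The product is `COC(OC)[C:2]([O:7][SiH:4](C)C)=[CH2:1]`. What is new in it: C1 is a terminal methylene, double-bonded to C2, and O7 is a bridge between C2 and Si4.

B3LYP-D3(BJ)/def2-SVP, gas phase, for energies, geometries and harmonic frequencies alike; in this class one molecule passes through the saddle point, and both barriers count from the reactant at its lowest located minimum. Zero-point energy is what a molecule's vibrations keep at absolute zero; a barrier takes in its change from starting point to saddle point. This reaction's barrier: 38.4 kcal/mol in electronic energy, 37.5 kcal/mol with zero-point energy; the correction is -0.9 kcal/mol. In the 135 reactions counted for this class the median correction is -1.0 kcal/mol, four in five from -1.2 kcal/mol to -0.8 kcal/mol. What to try on a further reaction of the class: take off 1.0 kcal/mol, allow a margin of 0.2 kcal/mol; at least four cases in five stayed inside that. For this reaction the median correction gives 37.4 kcal/mol, the computed barrier 37.5 kcal/mol: a gap of 0.1 kcal/mol, inside the margin.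

How often such an estimate holds was counted on some computed cases of the class; for further cases it may hold less often.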